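`C/[N:2]=[C:5](\c1ccc(C#N)cc1)[O:1][c:7]1ccccc1>>C[N:2]([C:5](c1ccc(C#N)cc1)=[O:1])[c:7]1ccccc1`

`C/[N:2]=[C:5](\c1ccccn1)[O:1][c:7]1ccccc1>>C[N:2]([C:5](c1ccccn1)=[O:1])[c:7]1ccccc1`

The pair shown is made of two reactions of a single class: each time, from left to right as drawn, a Chapman rearrangement.

One group separates the two drawings: the 4-cyanophenyl member has a 4-cyanophenyl ring on C5, and the 2-pyridyl member has a 2-pyridyl ring there. On the left-hand side of each reaction stands a single molecule, with C5 tied to O1 and doubly bonded to N2, a methyl group on N2, and a phenyl ring on O1 through C7. On the right-hand side stands a single molecule made of the same atoms, an amide in which N2 holds the methyl group and that phenyl ring, and O1 has C5 as its one neighbour.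

For both members, C7-N2 is the new bond on the right-hand side, and C7-O1 is gone. O1-C5 rises to a double bond, and C5-N2 drops to a single bond.

The changed group is bonded to C5 on both sides, directly on an atom whose bonds change. O1 and N2 are its neighbours one atom away. In the 4-cyanophenyl member, the cyano group stands further off, at the para position of the ring, across from the ring carbon bonded to C5. In the 2-pyridyl member, the ring nitrogen is next to the ring carbon bonded to C5, two bonds from C5.

Which member has the lower, that is the more negative, reaction energy is said only for differences above 1.0 kcal/mol; one definition serves both members: right-hand side less left-hand side, taken between the reactant and the product, each at its lowest located minimum; what is compared throughout is the reaction energy at B3LYP-D3(BJ)/def2-SVP in the gas phase; the same structures, optimised at B3LYP-D3(BJ)/def2-SVP, are used for both kinds of energy, and the harmonic frequencies come from that level; in the free energies the temperature is 298.15 K and each molecule is an ideal gas at 1 atm.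

In electronic energy, -22.6 kcal/mol is computed as the reaction energy of the 4-cyanophenyl member, -21.3 kcal/mol as that of the 2-pyridyl member: the 4-cyanophenyl member is lower in reaction energy by 1.3 kcal/mol.

The 4-cyanophenyl member's reaction energy in free energy amounts to -22.3 kcal/mol, the 2-pyridyl member's to -19.8 kcal/mol: the 4-cyanophenyl member is lower in reaction energy by 2.5 kcal/mol.

Subtracting the 4-cyanophenyl member's reaction energy from the 2-pyridyl member's gives the energy of a formal exchange: the 2-pyridyl member's reaction forwards, the 4-cyanophenyl member's backwards.

The 4-cyanophenyl member's reaction energy shifts by +0.3 kcal/mol between electronic energy and free energy; the 2-pyridyl member's shifts by +1.5 kcal/mol; the difference was +1.3 kcal/mol and becomes +2.5 kcal/mol: a change of 1.2 kcal/mol.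

The count for this class covers 178 pairs built from 132 reactions: one reaction energy shifts by 1.0 kcal/mol and a pair's difference by 0.5 kcal/mol (median sizes); in eight pairs out of ten the difference changes by 0.9 kcal/mol at most; a lower member is named in electronic energy in 67 pairs; in free energy that member stays lower in 55, gives way in none, and the call is too close in 12; this pair is one of the pairs counted for the class.

Given a further pair from this class, take the difference as it stands in electronic energy and use that value in free energy: eight pairs out of ten stay within 0.9 kcal/mol; in 55 of the 67 ranked pairs the lower member stays the same; single reaction energies are shifted at least twice as much, 1.0 kcal/mol against 0.5 kcal/mol in the median; what is measured is the change of the kind of energy, not the error of the harmonic treatment.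

In this pair the difference changes by 1.2 kcal/mol, outside the rule's 0.9 kcal/mol; the ranking is the same both times: the 4-cyanophenyl member lies lower in electronic energy and in free energy.

How often such an estimate holds was counted on some computed cases of the class; for further cases it may hold less often.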